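Question: which bonds change in `Clc1ccccc1C1([S@@H+:3][SiH2-:4])CC1>>Clc1ccccc1C1([S:3][SiH3:4])CC1`, and what barrier does the calculation give for this step?

The bond Si4-H3 has to be made and the bond S3-H3 has to be broken. The step drawn here, read from left to right, is a shift of a hydrogen from sulfur to silicon in the Lewis adduct of a silylene with a single thiol molecule, the second half of the insertion into the S-H bond, computed in the gas phase. The reactant is neutral overall and carries two formal charges on neighbouring atoms: S3 is positive and Si4 is negative. S3 has three bonds, to H3, to Si4 and to a carbon of a cyclopropane ring. Si4 is the end of this short chain and bears two hydrogens besides S3. The ring carbon attached to S3 also bears a benzene ring, which has a chlorine on the position next to its point of attachment. The other two carbons of the three-membered ring are methylene groups. New in the product is the Si4-H3 bond, and both formal charges are gone: Si4 now bears three hydrogens, and S3 bears Si4 and the ring carbon.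

Both barriers are electronic energies in the gas phase, counted from the reactant at its lowest located minimum, on geometries from B3LYP-D3(BJ)/def2-SVP. The barrier of this step: 17.4 kcal/mol at B3LYP-D3(BJ)/def2-SVP; 22.1 kcal/mol at ωB97M-V/def2-TZVP; the move, +4.7 kcal/mol. The median move among 141 steps of its class computed alike is +3.7 kcal/mol; the middle eight tenths reach from +2.9 kcal/mol to +4.8 kcal/mol: this step lies inside that span. On a next step computed alike the B3LYP-D3(BJ)/def2-SVP barrier and the class's median together estimate the barrier that ωB97M-V/def2-TZVP would give, allowance 1.1 kcal/mol: of the steps counted, eight of ten or more bear that out. With nothing added this step's barriers at B3LYP-D3(BJ)/def2-SVP and at ωB97M-V/def2-TZVP lie 4.7 kcal/mol apart; once the median is added the distance is 1.0 kcal/mol (the sum: 21.1 kcal/mol): within the allowance. This step belongs to the 141 steps counted.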